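`N(C(c1ccccc1)=O)(C[CH:2]=[CH2:4])c1c(nn(C)[c:3]1)-c1ncccc1`

C2-C3 is the one bond that has to be made, and the reaction as drawn is `N(C(c1ccccc1)=O)(C[CH:2]=[CH2:4])c1c(nn(C)[c:3]1)-c1ncccc1>>c1c(-c2c3[c:3]([C@H:2](CN3C(c3ccccc3)=O)[CH2:4])n(n2)C)nccc1`. No bond is drawn as breaking, and C4-C2 falls to a single bond. As drawn, the step is an attack of an aryl radical on an allyl group that makes a five-membered ring.

Which groups stand on the reacting atoms? C3 is the radical centre, a carbon of the ring with two nitrogens. One neighbour of C3 is the nitrogen that bears the methyl group. The other neighbour is a ring carbon that bears the amide nitrogen, and that nitrogen holds the benzoyl group and the allyl group. The pyridyl group stands on the next ring carbon. C2 is the inner carbon of the allyl group, joined to the methylene group on the amide nitrogen. C4 is the methylene end of the allyl group. In the product the radical centre is C4, outside the new ring.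

How far apart are C2 and C3 in the transition state? For the new bond, the calculation gives C2-C3 measuring 2.24 Å at the saddle point and C2-C3 at 1.50 Å at the product end.

What happens to the carbon-carbon double bond of the allyl group at that same point? The optimised structures have C4-C2 of length 1.32 Å at the reactant end of the path, C4-C2 at 1.36 Å at the saddle point and C4-C2 at 1.49 Å at the product end of the path.

That leaves two questions: how large is the barrier, and where does the step end? For the energies, values are gas-phase free energy (Grimme's treatment of low modes, 1 atm and 298 K), measured from the minimum at the start of the path. A neural network potential named OrbMol v2 gave the structures and energies. The step faces a 7.6 kcal/mol barrier. It comes out with a reaction energy of -26.9 kcal/mol between the path's two minima. The barrier comes from a single initial conformer. The potential approximates ωB97M-V/def2-TZVPD.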